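Notes to self, groups first, from the drawing `c1ccc([C:8](=[O:5])[N-:6][N+:3]#[C:9]c2ccoc2)cc1>>c1ccc(-[c:8]2[o:5][c:9](-c3ccoc3)[n:3][n:6]2)cc1`: C8 carries a phenyl ring, and C9 carries a furan ring attached through a ring carbon one atom removed from the furan oxygen. As drawn, from left to right, this step is a ring closure of an N-acyl nitrile imine to a 1,3,4-oxadiazole. On the left, C8 is a carbonyl carbon, double-bonded to O5 and single-bonded to N6 and to the phenyl ring. N6 bears the formal negative charge and is single-bonded to N3. N3 bears the formal positive charge and is triple-bonded to C9. Read along the open chain, the atoms run O5, C8, N6, N3, C9, with a terminal oxygen at one end and a two-coordinate carbon at the other. The right side is a five-membered ring of two carbons, two adjacent nitrogens and one oxygen, with no formal charges anywhere in the molecule. Its oxygen, O5, stands between C8 and C9. One bond is new: C9-O5 forms, joining the two ends of the chain and closing the ring. No bond breaks as drawn. Written with localised bonds, the product has three changes of bond type. C8-O5 drops to a single bond. N6-C8 rises to a double bond. C9-N3 is triple on the left and double on the right. O5 has one neighbour on the left and two on the right; C9 has two on the left and three on the right. The energies are electronic, in the gas phase; only the level of the energy changes: the geometries are those of B3LYP-D3(BJ)/def2-SVP; reaction energies are differences between the reactant and the product, each at its lowest located minimum. The reaction energy of this step is -31.6 kcal/mol at B3LYP/def2-SVP, -32.5 kcal/mol at B3LYP-D3(BJ)/def2-SVP: a shift of -0.9 kcal/mol. Among the 134 steps counted for this class, the shift has its median at -0.9 kcal/mol; -1.0 kcal/mol to -0.5 kcal/mol holds eight of ten; among those counted, this step lies inside that span. On a further step of the class, take 0.9 kcal/mol off its reaction energy at B3LYP/def2-SVP to estimate the one at B3LYP-D3(BJ)/def2-SVP, usually to within 0.4 kcal/mol (how far the span above reaches from its median); the margin tells how well the one level can stand in for the other in this class, not how accurate either is. On this step -31.6 kcal/mol less 0.9 kcal/mol gives -32.5 kcal/mol, which is the value computed at B3LYP-D3(BJ)/def2-SVP to the tenth.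

How often such an estimate holds was counted on some computed cases of the class; for further cases it may hold less often.

On the same geometries the more reliable ωB97M-V/def2-TZVP gives this step a reaction energy of -41.5 kcal/mol.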